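The question is which bonds change in `C[Se@@:5](=[O:1])[CH2:3][CH2:9]c1ccc(C#N)cc1>>C[Se:5][OH:1].N#Cc1ccc([CH:9]=[CH2:3])cc1` and how high the barrier of this step stands in the calculation. The step drawn here, read from left to right, is a selenoxide syn elimination. H9-O1 has to form, H9-C9 and C3-Se5 have to break, Se5-O1 drops to a single bond, and C9-C3 rises to a double bond. The reactant, `C[Se@@:5](=[O:1])[CH2:3][CH2:9]c1ccc(C#N)cc1`, is one neutral molecule. Its selenium atom, Se5, is drawn with a defined configuration and carries three groups: a methyl group, the oxygen O1 through a double bond, and the methylene carbon C3. C3 bears two hydrogens and is bonded to C9, which is also a methylene carbon. C9 bears H9, a second hydrogen and a six-membered benzene ring. The cyano group stands on that ring para to the carbon chain. The methyl group, the ring, the cyano group and the hydrogens other than H9 keep their bonds as drawn. The single reactant gives two products. In `C[Se:5][OH:1]`, Se5 has lost the carbon chain and keeps its methyl group, and O1 now bears the former H9, which makes a new hydroxyl group on selenium. In `N#Cc1ccc([CH:9]=[CH2:3])cc1`, C9 and C3 are the two carbons of a new vinyl group on the ring: C9 bears one hydrogen and the ring, and C3 is a terminal methylene carbon. On geometries from B3LYP-D3(BJ)/def2-SVP throughout: electronic energies in the gas phase, with barriers from the reactant at its lowest located minimum. At B3LYP-D3(BJ)/def2-SVP this step's barrier is 18.2 kcal/mol, at ωB97M-V/def2-TZVP 23.6 kcal/mol: a move by +5.4 kcal/mol. Eight of ten of the 35 steps of its class computed alike show a move between +6.2 kcal/mol and +8.5 kcal/mol, with a median of +7.7 kcal/mol: this step lies under the lower end of that span. For a next step of this class computed alike: add the class's median to the barrier at B3LYP-D3(BJ)/def2-SVP and allow for 1.5 kcal/mol: in eight of ten or more of these steps the sum lay that near the barrier at ωB97M-V/def2-TZVP. For this step the sum is 25.9 kcal/mol and the barrier at ωB97M-V/def2-TZVP 23.6 kcal/mol: 2.3 kcal/mol apart, outside the allowance; without the median added the miss is 5.4 kcal/mol; this step is one of the 35 steps counted.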